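A: The forecaster could see the structures and the list of bonds that change, and it could see no number of the calculation.

B: Then start from the step itself.

A: The step is `O/[N:3]=[CH:2]/[N:7]1C[CH2:5]1>>O[N:3]1[CH:2]=[N:7]C[CH2:5]1`.

B: Read it off for me.

A: On the left, N7 belongs to a three-membered ring that also holds C5 and one unlabelled carbon. N7 is bonded to C2, C2 is doubly bonded to N3, and N3 carries the hydroxyl group. On the right stands a five-membered ring of N3, C2, N7, the unlabelled carbon and C5.

B: What has to change?

A: C5-N3 forms and C5-N7 breaks. N3-C2 drops to a single bond and C2-N7 rises to a double bond.

B: How did the forecaster picture that motion?

A: The forecaster pictured N3 swinging toward C5 and displacing N7 in the same motion.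

B: What would pull it along?

A: The forecaster reasoned that opening the small ring and closing a relaxed five-membered ring would make the overall change strongly downhill.

B: And what would hold it back?

A: The forecaster argued that N3 would be a weak nucleophile. It reasoned that the hydroxyl group would have to be dragged along. It reasoned that the single carbon between N3 and N7 would make the attack angle at C5 awkward, and that the forming and breaking bonds could not lie collinear. The forecaster concluded that this penalty would weigh on the barrier despite the pull.

B: What should the transition state look like?

A: The forecaster expected C5-N3 and C5-N7 to be partial contacts of comparable length. The small ring would already be well opened. The forecaster reasoned that a much more stable product would keep the transition state from lying late, and that balanced lengths would point to a central position.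

B: Now the calculation. What convention do its energies follow?

A: What follows is electronic energy at ωB97M-V/def2-TZVP on geometries from B3LYP-D3(BJ)/def2-SVP in the gas phase wherever nothing else is named, with each barrier counted from the minimum at the reactant end of the path.

B: What separates the two ends of the path?

A: The step comes with a -22.3 kcal/mol reaction energy in electronic energy between the minima at the two ends of the path at ωB97M-V/def2-TZVP//B3LYP-D3(BJ)/def2-SVP in the gas phase.

B: And the climb?

A: The barrier in electronic energy above the minimum at the reactant end of the path in the gas phase, always with the saddle point and the minima on both sides as optimised at B3LYP-D3(BJ)/def2-SVP, comes to 45.6 kcal/mol at B3LYP-D3(BJ)/def2-SVP, 55.1 kcal/mol at M06-2X/def2-TZVP and 51.2 kcal/mol at ωB97M-V/def2-TZVP. The blind forecast of 30.0 kcal/mol for the barrier in electronic energy above the minimum at the reactant end of the path at ωB97M-V/def2-TZVP//B3LYP-D3(BJ)/def2-SVP in the gas phase lies 21.2 kcal/mol under the calculated value.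

B: Take the new bond next. How long is it?

A: The optimised structures have C5-N3 measuring 1.47 Å at the product end of the path and C5-N3 measuring 2.43 Å at the transition state. The forecast of 2.05 Å for C5-N3 is 0.38 Å shorter than the calculated value.

B: And the bond that is leaving C5?

A: Here the path offers C5-N7 measuring 1.45 Å at the reactant end of the path and then C5-N7 measuring 2.15 Å at the transition state. The forecast of 1.95 Å for C5-N7 is 0.20 Å shorter than the calculated value.

B: Now the bonding itself.

A: Charges are IAO charges and bond orders are Wiberg bond orders in the IAO basis, at B3LYP-D3(BJ)/def2-SVP. Around the migrating carbon, the saddle point carries C5-N3 with a bond order of 0.27 at the transition state and C5-N7 with a bond order of 0.48.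

B: And around C2?

A: There the partners are N3-C2 with a bond order of 1.58 and C2-N7 with a bond order of 1.38.

B: What happens on the nitrogen that is let go?

A: The calculation assigns N7 with a charge of -0.23 e at the reactant end of the path and then N7 with a charge of -0.33 e at the transition state.

B: How far has each bond travelled by that point?

A: C5-N3 has made 27% of its change in bond order, and C5-N7 has made 52% of its change in bond order. On average the two forming and breaking bonds stand at 39% of their change in bond order. The balance between the two appears as a synchronicity of 0.69 at the transition state.

B: How does the path run overall?

A: The path has a single stage. Along the path C5-N7 changes before C5-N3.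

B: So where on that path does the transition state stand?

A: The blind forecast that the transition state would be central does not hold: this is an early transition state.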